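`C[Si:5](C)(C)[N:7](c1cccc(F)c1)[CH:6]=[O:9]`

Three methyl groups sit on Si5 in `C[Si:5](C)(C)[N:7](c1cccc(F)c1)[CH:6]=[O:9]`, and the fourth atom bonded to Si5 is N7. N7 carries two further substituents: a formyl group, made up of C6 with its hydrogen and a double bond to O9, and a phenyl ring with a fluorine atom meta to N7. The reactant is a formamide, and its nitrogen bears no hydrogen. O9 is joined to N7 through C6, and these three atoms form the chain across which the trimethylsilyl group moves from nitrogen to oxygen. Si5-N7 breaks and Si5-O9 forms in that shift. C6-O9 drops to a single bond, and N7-C6 rises to a double bond. The product `C[Si:5](C)(C)[O:9]/[CH:6]=[N:7]/c1cccc(F)c1` is a silyl imidate in which O9 now bears Si5, C6 bears a double bond to N7, and N7 bears the aryl ring as its one substituent beside C6. We have computed 31 reactions of this reaction's class ourselves and counted them into a card (a summary in numbers, counted over reactions of one class); as drawn, each of them is a 1,3-shift of a silyl group from nitrogen to oxygen; all of them start from a carboxamide with a silyl group on nitrogen; their size: 12 to 18 non-hydrogen atoms in all. A barrier counts from the minimum at the reactant end of the path; all energies are electronic, at ωB97M-V/def2-TZVP//B3LYP-D3(BJ)/def2-SVP in the gas phase. The card's barriers: median 18.5 kcal/mol; eight in ten from 12.9 kcal/mol to 20.1 kcal/mol. On its own members, one left out at a time, the card's estimate errs by 2.6 kcal/mol on the mean and stays within two kcal/mol for 55% of them. Without this reaction in the count the card's median, its estimate, is 18.3 kcal/mol. The barrier that the calculation finds for this reaction is 18.5 kcal/mol. Against the card's middle eight tenths this barrier lies inside the span. The estimate is 0.2 kcal/mol too low; this miss is smaller than the card's mean error, 2.6 kcal/mol. At the saddle point, for Si5-O9 eight of ten of the card's reactions have 1.99 Å to 2.06 Å, the card estimates 2.04 Å, and the calculation gives 2.06 Å; for Si5-N7 eight of ten of the card's reactions have 2.02 Å to 2.11 Å, the card estimates 2.09 Å, and the calculation gives 2.08 Å.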